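`CC/[CH:1]=[N+:9](/C)[O-:5].COCC[C:4]#[CH:3]`

What number is "the barrier" of this step, when one saddle point can be quoted in several ways?

The bonds change in a ring of five atoms, C1, N9, O5, C4 and C3, read off the reaction as drawn: `CC/[CH:1]=[N+:9](/C)[O-:5].COCC[C:4]#[CH:3]>>CC[C@H:1]1[N:9](C)[O:5][C:4](CCOC)=[CH:3]1`. C1 carries the ethyl group, N9 the methyl group, and C4 the methoxyethyl chain, while C3 is the alkyne end that bears hydrogen. C1-C3 and O5-C4 are the two new bonds, C1-N9 drops to a single bond, and C3-C4 drops from a triple to a double bond. The step drawn here, read from left to right, is a 1,3-dipolar cycloaddition of a nitrone to an alkyne.

How high is the barrier of this step? In which kind of energy is it given, and from which starting point is it counted? As a convention for what comes next, the level is ωB97M-V/def2-TZVP//B3LYP-D3(BJ)/def2-SVP in the gas phase, the energies are given in electronic energy and a barrier is counted from the separated molecules, unless something else is named.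

On that footing the step has a barrier that comes to 15.4 kcal/mol above the separated molecules, in electronic energy at ωB97M-V/def2-TZVP//B3LYP-D3(BJ)/def2-SVP in the gas phase. Next comes the zero-point term, and the step shows a barrier that comes to 16.3 kcal/mol above the separated molecules, in electronic energy with zero-point energy at ωB97M-V/def2-TZVP//B3LYP-D3(BJ)/def2-SVP in the gas phase. The calculation then places a barrier that comes to 15.9 kcal/mol above the separated molecules, in enthalpy at ωB97M-V/def2-TZVP//B3LYP-D3(BJ)/def2-SVP in the gas phase. Free energy is the next kind, with a barrier that comes to 28.4 kcal/mol above the separated molecules, in free energy (harmonic, 1 atm) at ωB97M-V/def2-TZVP//B3LYP-D3(BJ)/def2-SVP in the gas phase. The barrier, counted from the separated molecules, rises by 13.0 kcal/mol when free energy (harmonic, 1 atm) takes the place of electronic energy at B3LYP-D3(BJ)/def2-SVP in the gas phase. With the low modes treated differently, the step has a barrier that comes to 29.6 kcal/mol above the separated molecules, in free energy (low modes after Grimme, 1 atm) at ωB97M-V/def2-TZVP//B3LYP-D3(BJ)/def2-SVP in the gas phase.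

The standard state of a free energy is the reference to which it refers: each dissolved species is taken at a fixed concentration, whereas a gas is taken at a fixed pressure. With the harmonic treatment, this change of reference brings a barrier that comes to 26.5 kcal/mol above the separated molecules, in free energy (harmonic, 1 M) at ωB97M-V/def2-TZVP//B3LYP-D3(BJ)/def2-SVP in the gas phase. With the low-mode treatment, it brings a barrier that comes to 27.7 kcal/mol above the separated molecules, in free energy (low modes after Grimme, 1 M) at ωB97M-V/def2-TZVP//B3LYP-D3(BJ)/def2-SVP in the gas phase.

All of these count from the separated molecules. The two partners also form a complex, the minimum at the reactant end of the path, and that minimum is a starting point of its own. What does the count from there give? The step shows a barrier that comes to 20.1 kcal/mol above the complex of the two partners, in electronic energy at ωB97M-V/def2-TZVP//B3LYP-D3(BJ)/def2-SVP in the gas phase. The same saddle point has a barrier that comes to 21.7 kcal/mol above the complex of the two partners, in free energy (harmonic, 1 atm) at ωB97M-V/def2-TZVP//B3LYP-D3(BJ)/def2-SVP in the gas phase.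

How far apart do the two zeros lie? Counted from the complex of the two partners the barrier in electronic energy at B3LYP-D3(BJ)/def2-SVP in the gas phase is 8.8 kcal/mol higher than counted from the separated molecules. One caution: in a basis of this size each partner borrows the other's basis functions once the two are close, which lowers the complex and the transition state by a few kcal/mol against the separated molecules (basis-set superposition).

Where does the step lead? The path ends in the ring of `CC[C@@H]1C=C(CCOC)ON1C`. The step has a reaction energy of -40.3 kcal/mol between the minima at the two ends of the path, in electronic energy at B3LYP-D3(BJ)/def2-SVP in the gas phase. The calculation finds a reaction energy of -43.9 kcal/mol between the minima at the two ends of the path, in electronic energy at ωB97M-V/def2-TZVP//B3LYP-D3(BJ)/def2-SVP in the gas phase.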